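I begin with what the forecaster could see. It had the structures, the bonds that change, the level and the medium. It had no number of the calculation. I look at the same drawing: `c1c2c(n(cc(c2=O)C(=O)O)C2CC2)c(c(N2C/C(=N\OC)[C@H](N([C:6](=[O:2])[O:8][C:9](C)(C)[CH3:5])C)CC2)c1F)F>>O=c1c2c(c(c(c(F)c2)N2C/C([C@@H](CC2)N([C:6](=[O:8])[OH:2])C)=N\OC)F)n(cc1C(=O)O)C1CC1.[C:9](C)(C)=[CH2:5]`. This is a loss of isobutene from a tert-butyl carbamate.

I read the atoms one at a time. C6 is the carbonyl carbon, with O2 double-bonded to it. O8 links C6 to C9. C9 bears three methyl groups, and C5 is one of them. H5 is a hydrogen on C5. The nitrogen on C6 bears a methyl group and a ring carbon. The rest of the molecule holds a fluorinated ring system with a carboxylic acid, a cyclopropyl group and an oxime ether.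

Which bonds change? O2-H5 forms. O8-C9 breaks. C5-H5 breaks. C6-O2 falls to a single bond. C6-O8 becomes double. C9-C5 turns into a double bond. That makes one new bond and two lost.

The forecaster pictured a cyclic elimination. It reasoned that O2 takes H5 from C5 while O8-C9 breaks. It expected strong asynchrony. It reasoned that heterolysis of O8-C9 would come ahead of the proton transfer. It pictured a transition state like a tight ion pair of a tert-butyl cation and a carbamate anion. It thought the tertiary centre would carry the positive charge well. The forecaster argued that the nitrogen lone pair makes O2 more basic. It judged that the distant quinolone core, oxime ether and piperidine ring should have little effect. The forecaster reasoned that nothing stabilises the charge separation in the gas phase. It concluded with a figure for the barrier. It expected O8-C9 to be very extended. It expected C5-H5 to be only moderately stretched.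

Now I want numbers. Behind both energies and geometries stands the neural network potential OrbMol v2. The potential stands in for ωB97M-V in def2-TZVPD. A small network taught on similar steps at the potential's target DFT level corrected the electronic energies. Gas-phase electronic energy is meant, measured from the reactant-side minimum.

I commit to the height of the step. The step faces a barrier of 41.4 kcal/mol. The blind guess of 41.0 kcal/mol for the barrier came out 0.4 kcal/mol too low. The step also carries a reaction energy that comes to 11.0 kcal/mol from start to end of the path, where the products remain together as one complex. The path started from a single starting conformer.

I move to the bonds. GFN2-xTB supplied the Wiberg bond orders. I ask how far each bond has changed. The transition state shows O2-H5 with a bond order of 0.31 at the saddle point, O8-C9 with a bond order of 0.21 and C5-H5 with a bond order of 0.52. Beside them stand C6-O2 with a bond order of 1.34, C6-O8 with a bond order of 1.39 and C9-C5 with a bond order of 1.38.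

Now the lengths. For the new bond I set two pictures side by side. The transition state has O2-H5 of length 1.37 Å at the saddle, and the product has O2-H5 of length 0.98 Å at the product end of the path.

I go on to the carbon-oxygen bond that breaks. The reactant has O8-C9 measuring 1.46 Å at the reactant end, and the transition state has O8-C9 of length 2.15 Å in the transition state. The forecast of 2.30 Å for O8-C9 turned out 0.15 Å too long.

One length remains to check. The reactant has a C5-H5 separation of 1.09 Å in the path's first minimum, and the transition state has C5-H5 measuring 1.27 Å at the saddle. The guess of 1.27 Å for C5-H5 was right to the printed digit. Electronic energies contain no zero-point energy, while a hydrogen moves in this step.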